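Two bonds have to break in `COC(=O)O[C:5]1=[C:7](C(=O)OC)[C@H:6]2O[C@@H:3]1[CH:8]=[CH:2]2>>COC(=O)O[c:5]1[c:7](C(=O)OC)[cH:6]o[cH:3]1.[CH:2]#[CH:8]`: C6-C2 and C3-C8. The drawing shows no bond forming between atoms that start apart. As drawn, from left to right, this step is a retro-Diels-Alder loss of an alkyne from a 7-oxanorbornadiene to a furan.

A chemist reading this drawing sees a six-membered carbon ring spanned by a single oxygen bridge. That oxygen also belongs to a five-membered ring, and this is the ring that stays. C3 and C6 are the bridgeheads, each bonded to the oxygen and each holding one hydrogen. C5 carries the carbonate group through an oxygen, C7 carries the ester group, and a double bond joins these two carbons. C8 and C2 share the other double bond of the reactant, with C8 attached to C3 and C2 attached to C6.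

Now do the cutting by hand. Take away C6-C2 and C3-C8, and the two-carbon unit of C8 and C2 leaves the molecule as `C#C`. What stays is the furan `COC(=O)O[c:5]1[cH:3]o[cH:6][c:7]1C(=O)OC`, whose ring is made of C3, C5, C7, C6 and the oxygen. In the drawn furan, C6-C7 rises to a double bond, C5-C3 rises to a double bond, and C7-C5 drops to a single bond; in the unit that leaves, C8-C2 rises to a triple bond. The carbonate group stays on C5 and the ester group stays on C7, and the drawing shows neither group taking part in the bond changes.

For a synthetic chemist, the next matter is the cost of this cut. For the numbers, barriers are counted from the minimum at the reactant end of the path; unless something else is named they are given in electronic energy, in the gas phase, at B3LYP-D3(BJ)/def2-SVP. Here charges are IAO charges and bond orders are Wiberg bond orders in the IAO basis.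

The bonds to watch are C6-C2 and C3-C8. In the calculation, at 3% of the stretch of the path in which the bonds change the electronic energy at B3LYP-D3(BJ)/def2-SVP in the gas phase is 6.6 kcal/mol above the minimum at the reactant end of the path, with C6-C2 at 1.63 Å (bond order 0.92), C3-C8 at 1.70 Å (0.89).

Where does the transition state lie? The transition state lies at 53% of the stretch of the path in which the bonds change, and judged by how far the bond changes have come, the transition state is late. The path runs in one stage.

How high is the pass? The calculation arrives at a 38.7 kcal/mol barrier in electronic energy above the minimum at the reactant end of the path at B3LYP-D3(BJ)/def2-SVP in the gas phase. Set beside it stands a 43.5 kcal/mol barrier in electronic energy above the minimum at the reactant end of the path at ωB97M-V/def2-TZVP//B3LYP-D3(BJ)/def2-SVP in the gas phase.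

What is left of C6-C2 and C3-C8 on the other side of the pass? At 95% of the stretch of the path in which the bonds change the electronic energy at B3LYP-D3(BJ)/def2-SVP in the gas phase is 24.6 kcal/mol above the minimum at the reactant end of the path, with C6-C2 at 2.55 Å (bond order 0.06), C3-C8 at 2.61 Å (0.06).

The point at 95% of that stretch is not the path's end: its energy stands 13.5 kcal/mol above the minimum at the product end of the path. For the whole step the calculation gives a reaction energy of 11.1 kcal/mol in electronic energy between the minima at the two ends of the path at B3LYP-D3(BJ)/def2-SVP in the gas phase.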